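How high is the barrier of the step `C1CC1[C:7]#[N+:1][O-:6].CC[C:3]#[C:5]C>>CC[c:3]1[o:6][n:1][c:7](C2CC2)[c:5]1C` at each of several levels of theory, on structures optimised at one level?

The ring in which the bonds change holds five atoms at the saddle point: C7, N1, O6, C3 and C5. On the left, C7 carries the three-membered carbon ring and is drawn with a triple bond to N1, which bears a formal positive charge and is joined to O6, which bears a formal negative charge. In the second molecule a triple bond joins C3, which carries the ethyl group, to C5, which carries the methyl group. The drawing asks for two new bonds, C7-C5 and O6-C3. The step drawn here, read from left to right, is a 1,3-dipolar cycloaddition of a nitrile oxide to an alkyne.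

The saddle point and the minima on both sides were optimised at B3LYP-D3(BJ)/def2-SVP, and every other level is a single point on those structures. The level here is B3LYP-D3(BJ)/def2-SVP in the gas phase and the kind of energy electronic energy, save where another is named; a barrier is measured from the separated molecules. What does each other level do to the barrier of this saddle point, and in which direction?

Keeping the basis set of the geometry's own level, from B3LYP-D3(BJ)/def2-SVP to B3LYP/def2-SVP//B3LYP-D3(BJ)/def2-SVP the barrier, counted from the separated molecules, rises by 7.0 kcal/mol; both barriers are in electronic energy in the gas phase. Changing the basis set as well, from B3LYP-D3(BJ)/def2-SVP to B3LYP/6-31G(d)//B3LYP-D3(BJ)/def2-SVP the barrier, counted from the separated molecules, rises by 5.3 kcal/mol; both barriers are in electronic energy in the gas phase. Two further levels change both the functional and the basis set. For the first of these, from B3LYP-D3(BJ)/def2-SVP to PBE0-D3(BJ)/def2-TZVP//B3LYP-D3(BJ)/def2-SVP the barrier, counted from the separated molecules, rises by 2.7 kcal/mol; both barriers are in electronic energy in the gas phase. For the second, from B3LYP-D3(BJ)/def2-SVP to M06-2X/6-311+G(d,p)//B3LYP-D3(BJ)/def2-SVP the barrier, counted from the separated molecules, rises by 5.3 kcal/mol; both barriers are in electronic energy in the gas phase.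

What, then, are the barriers themselves? The geometry's own level is the starting point, with a 12.1 kcal/mol barrier above the separated molecules, in electronic energy at B3LYP-D3(BJ)/def2-SVP in the gas phase. The single point with the same basis set yields a 19.1 kcal/mol barrier above the separated molecules, in electronic energy at B3LYP/def2-SVP//B3LYP-D3(BJ)/def2-SVP in the gas phase. The one with the changed basis set yields a 17.4 kcal/mol barrier above the separated molecules, in electronic energy at B3LYP/6-31G(d)//B3LYP-D3(BJ)/def2-SVP in the gas phase. Of the two remaining levels, the first brings a 14.8 kcal/mol barrier above the separated molecules, in electronic energy at PBE0-D3(BJ)/def2-TZVP//B3LYP-D3(BJ)/def2-SVP in the gas phase. The second brings a 17.4 kcal/mol barrier above the separated molecules, in electronic energy at M06-2X/6-311+G(d,p)//B3LYP-D3(BJ)/def2-SVP in the gas phase.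

What is the energy of the whole step at each level? The calculation has, for the geometry's own level, a reaction energy between the separate, relaxed molecules of the two sides, in electronic energy at B3LYP-D3(BJ)/def2-SVP in the gas phase that comes to -80.2 kcal/mol. The single point with the same basis set carries a reaction energy between the separate, relaxed molecules of the two sides, in electronic energy at B3LYP/def2-SVP//B3LYP-D3(BJ)/def2-SVP in the gas phase that comes to -73.1 kcal/mol. The one with the changed basis set carries a reaction energy between the separate, relaxed molecules of the two sides, in electronic energy at B3LYP/6-31G(d)//B3LYP-D3(BJ)/def2-SVP in the gas phase that comes to -76.3 kcal/mol. The remaining two levels, in the same order as before, carry a reaction energy between the separate, relaxed molecules of the two sides, in electronic energy at PBE0-D3(BJ)/def2-TZVP//B3LYP-D3(BJ)/def2-SVP in the gas phase that comes to -83.0 kcal/mol, and a reaction energy between the separate, relaxed molecules of the two sides, in electronic energy at M06-2X/6-311+G(d,p)//B3LYP-D3(BJ)/def2-SVP in the gas phase that comes to -79.8 kcal/mol.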